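Step to work through: `CC(=O)c1ccc([C:5](C)(C)[C:8](=[O:1])[N-:3][Br:7])cc1>>CC(=O)c1ccc([C:5](C)(C)[N:3]=[C:8]=[O:1])cc1.[Br-:7]`.

C5 is a quaternary carbon. It carries two methyl groups, a benzene ring with an acetyl group para to C5, and C8. C8 is the carbonyl carbon, double-bonded to O1 and single-bonded to N3. N3 has the formal negative charge and holds Br7.

As drawn, from left to right, this step is a Hofmann rearrangement of an N-haloamide anion to an isocyanate and a halide ion.

Reading across the arrow: C5-N3 forms, C5-C8 breaks and N3-Br7 breaks, so bromide leaves as a free ion. C8-N3 rises to a double bond, and C8 ends up between N3 and O1 in the isocyanate. The whole carbon C5, with its methyl groups and ring, has to move from C8 to N3.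

Open questions. Is this one event, or does bromide go off first and leave something in between? At the saddle point, how long are the three bonds and how far has each come? Does the new C5-N3 bond trail the two that break? Where does the negative charge go? How high is the climb, and where does the step end?

On the first question, the path runs in one stage. The saddle point has a single imaginary frequency of 425i cm-1.

Now the geometry. The optimised saddle point has C5-N3 at 2.27 Å and C5-C8 at 1.86 Å and N3-Br7 at 2.48 Å at the transition state. Against those stand C5-C8 measuring 1.57 Å at the reactant end of the path and N3-Br7 measuring 1.96 Å. For the new bond, the other side has C5-N3 measuring 1.46 Å at the product end of the path.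

Lengths alone leave the progress of each bond open, so bond orders come next. Charges are IAO charges and bond orders are Wiberg bond orders in the IAO basis, at B3LYP-D3(BJ)/ma-def2-SVP (with p functions on hydrogen). C5-N3 stands at 18% of its change in bond order at the transition state. For the two breaking bonds, C5-C8 stands at 46% of its change in bond order and N3-Br7 stands at 59% of its change in bond order. On average the three forming and breaking bonds stand at 41% of their change in bond order, and the saddle point is central. As for the sequence, along the path C5-N3 lags behind C5-C8, and along the path C5-N3 lags behind N3-Br7.

Then the charge. How much of it has reached the departing bromine at the saddle point? Br7 starts with a charge of -0.11 e on Br7 at the reactant end of the path and has a charge of -0.63 e on Br7 at the transition state. N3 starts with a charge of -0.57 e on N3 at the reactant end of the path and has a charge of -0.39 e on N3 at the transition state.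

Last come the energies. What follows is free energy (low modes after Grimme, 1 M) at ωB97M-V/def2-TZVP on geometries from B3LYP-D3(BJ)/ma-def2-SVP (with p functions on hydrogen) in a conductor-like polarizable continuum model of water, with each barrier counted from the minimum at the reactant end of the path, wherever nothing else is named; the geometries were optimised in that medium too. The climb comes out as a barrier of 17.9 kcal/mol at ωB97M-V/def2-TZVP//B3LYP-D3(BJ)/ma-def2-SVP (with p functions on hydrogen) in a conductor-like polarizable continuum model of water, in free energy (low modes after Grimme, 1 M), above the minimum at the reactant end of the path. The step closes with a -43.7 kcal/mol reaction energy at ωB97M-V/def2-TZVP//B3LYP-D3(BJ)/ma-def2-SVP (with p functions on hydrogen) in a conductor-like polarizable continuum model of water, in free energy (low modes after Grimme, 1 M), between the minima at the two ends of the path.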